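One bond has to be made and one broken: in `N#Cc1ccc(S[C:9]([O:1][CH2:3][CH:5]=[CH2:2])=[S:8])cc1>>N#Cc1ccc(S[C:9](=[O:1])[S:8][CH2:2][CH:5]=[CH2:3])cc1`, S8-C2 forms and O1-C3 breaks. As drawn, from left to right, this step is a concerted [3,3] rearrangement of an O-allylic thiono compound to the S-allylic thiolo compound. The reactant `[CH2:2]=[CH:5][CH2:3][O:1][C:9](=[S:8])Sc1ccc(C#N)cc1` is built around C9, a carbon with three neighbours: O1, S8 and another sulfur atom that carries no label. C9 is doubly bonded to S8 and singly bonded to O1. The unlabelled sulfur joins C9 to a benzene ring, and the cyano group stands on this ring para to that sulfur. O1 carries an allyl group, in which C3 is the methylene carbon bonded to O1, C5 is the methine carbon, and C2 is the terminal methylene carbon, joined to C5 by a double bond. S8 is bonded to C9 alone. S8 and C2 are the two ends of a chain of six atoms, S8, C9, O1, C3, C5 and C2, and the new bond joins these ends. Within the chain, C5-C2 drops to a single bond, C3-C5 rises to a double bond, S8-C9 drops to a single bond, and C9-O1 rises to a double bond. The reacting atoms form a ring of six atoms at the saddle point, in the chair form. The product `[CH2:3]=[CH:5][CH2:2][S:8][C:9](=[O:1])Sc1ccc(C#N)cc1` is new in two places: a carbonyl group at C9, bonded to two sulfur atoms, and an allyl group on S8 that is attached through C2 and ends in C3. Electronic energies in the gas phase, barriers from the reactant at its lowest located minimum; both levels on geometries from B3LYP-D3(BJ)/def2-SVP. 24.5 kcal/mol at B3LYP-D3(BJ)/def2-SVP, 22.9 kcal/mol at B3LYP-D3(BJ)/def2-TZVP: this step's barrier moves by -1.6 kcal/mol between the two. The class's own record, 201 steps computed alike: a median move of -1.4 kcal/mol, eight of ten from -2.1 kcal/mol to -0.8 kcal/mol: this step lies inside that span. The barrier at B3LYP-D3(BJ)/def2-TZVP of a next step computed alike is estimated by its barrier at B3LYP-D3(BJ)/def2-SVP with the class's median added, give or take 0.7 kcal/mol: in the class itself that held for eight of ten or more of the steps. With nothing added this step's barriers at B3LYP-D3(BJ)/def2-SVP and at B3LYP-D3(BJ)/def2-TZVP lie 1.6 kcal/mol apart; adding the median gives 23.1 kcal/mol and leaves 0.2 kcal/mol: within the allowance. This step is one of the 201 steps counted.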